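`Fc1cc(F)cc([N+:10](=[CH2:9])[CH-:3]/[CH:8]=[CH:7]\[CH3:5])c1`

Which bonds have to be made and broken? H5-C9 has to form and H5-C5 has to break, as the reaction drawn from left to right requires: `Fc1cc(F)cc([N+:10](=[CH2:9])[CH-:3]/[CH:8]=[CH:7]\[CH3:5])c1>>Fc1cc(F)cc([N:10]([CH3:9])/[CH:3]=[CH:8]\[CH:7]=[CH2:5])c1`.

As drawn, from left to right, this step is a [1,6] shift of hydrogen from a methyl group, cis to the dipole on the far carbon of the vinyl group, to the methylene end of a vinyl azomethine ylide, giving an N-methyl-1-aminodiene.

What is the molecule on the left? It is the ylide, with a formal positive charge on N10 and a formal negative charge on C3. The N10-C9 bond is drawn double, and N10 also bears a difluorophenyl group with both fluorines meta to N10.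

What is the molecule on the right? It is the aminodiene, drawn with no formal charges. Its nitrogen, N10, bears the same difluorophenyl group, and its four-carbon chain runs from C3 through C8 and C7 to C5.

What sits at the two carbons that exchange H5? On the left, C5 is a methyl carbon with three hydrogens, H5 among them, and C9 is a methylene carbon with two. On the right, C5 is a methylene end with two hydrogens, and C9 is a methyl carbon with three, the former H5 among them.

What happens to the drawn double bonds? N10-C9 drops to a single bond. C7-C8 drops to a single bond. C5-C7 rises to a double bond. C8-C3 rises to a double bond, and across it N10 and C7 stand cis.

For both reaction energies the reactant side's energy is taken off the product side's: a difference between the reactant and the product, each at its lowest located minimum; the geometries, the harmonic frequencies and the energies all come from one level, B3LYP-D3(BJ)/def2-SVP in the gas phase; in this class one molecule becomes another; each species counts as an ideal gas at 1 atm, 298.15 K; what is called the entropy term is minus the temperature times the change of entropy: plus where entropy is lost, minus where it is gained.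

This step's reaction energy is -27.5 kcal/mol in electronic energy and -25.9 kcal/mol in free energy: a correction of +1.6 kcal/mol.

The entropy term alone comes to +0.4 kcal/mol: as many molecules leave as entered, and what changes is mostly vibration; the remaining +1.2 kcal/mol of the correction comes from zero-point energy and thermal enthalpy.

Class aside, over 17,607 computed steps in which one molecule becomes another, none larger than 26 non-hydrogen atoms, +0.1 kcal/mol is the median correction, and from -1.6 kcal/mol to +3.1 kcal/mol lie four in five; for a step whose class is not counted, that gives the rule by the count of molecules: the electronic reaction energy as it stands, margin 3.0 kcal/mol.

In this class by itself 127 steps are counted: a median correction of +1.4 kcal/mol, with four in five from +0.3 kcal/mol to +2.5 kcal/mol; this step lies inside that range.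

The class's own rule puts the reaction energy in free energy of a further step of the class at its electronic reaction energy plus 1.4 kcal/mol, margin 1.1 kcal/mol, which is that range's greatest distance from the median and holds at least four in five of the counted corrections; it is the correction's spread that the margin measures: how accurate the reaction energy is at this level is another matter; the class's margin, 1.1 kcal/mol, is more than half of its median correction's 1.4 kcal/mol: the class's rule tells the sign of the correction rather than its size.

This step by the count of molecules: -27.5 kcal/mol unchanged, against -25.9 kcal/mol from the calculation, a gap of 1.6 kcal/mol, inside the count's margin of 3.0 kcal/mol.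

The class's rule on this step: -27.5 kcal/mol plus 1.4 kcal/mol gives -26.1 kcal/mol, which lies 0.2 kcal/mol from the computed -25.9 kcal/mol, inside the class's margin of 1.1 kcal/mol; of the two the class's rule lands nearer.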